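In the reaction `[N-:9]=[N+:2]=[O:6].CC(C)/[CH:5]=[CH:8]/C>>CC(C)[C@H:5]1[N:9]=[N:2][O:6][C@@H:8]1C`, the groups at the reacting carbons are an isopropyl group on C5 and a methyl group on C8; each of these carbons also bears one hydrogen, and the two groups stand trans across the double bond C8-C5. The step drawn here, read from left to right, is a 1,3-dipolar cycloaddition of nitrous oxide to an alkene. Nitrous oxide is drawn as the chain N9, N2, O6, with a formal negative charge on the terminal N9, a formal positive charge on the central N2 and none on the terminal O6. Two bonds form: O6-C8 joins the oxygen end to the methyl-bearing carbon, and N9-C5 joins the nitrogen end to the isopropyl-bearing carbon. C8-C5 drops to a single bond, and O6-N2 drops to a single bond. The product is an uncharged five-membered ring in which C5 and C8 are stereocentres. The two barriers are taken from the separated molecules; one level serves throughout, B3LYP-D3(BJ)/def2-SVP, for geometries and harmonic frequencies too; free energies are for ideal gases at 1 atm each, 298.15 K; in this class two molecules meet at the saddle point. A Gibbs free energy of activation adds to the electronic barrier the changes in zero-point energy, thermal enthalpy and, times minus the temperature, entropy. In electronic energy the barrier is 23.1 kcal/mol, in free energy 35.2 kcal/mol: this step's correction comes to +12.1 kcal/mol. Two molecules become one unit at the saddle point, so free motion turns into vibration: the entropy term alone comes to +11.9 kcal/mol. Four in five of 284 counted steps of the class show a correction from +11.7 kcal/mol to +12.7 kcal/mol, median +12.1 kcal/mol; this step's correction lies inside that range. Expect a further step's barrier in free energy to be its electronic barrier plus 12.1 kcal/mol, with a margin of 0.6 kcal/mol, as in at least four of five counted steps of the class. Checked on this step itself: 35.2 kcal/mol from the rule, 35.2 kcal/mol from the calculation, a distance of 0.0 kcal/mol, inside the margin.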